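Study notes, reactant end of the path. The starting anion is `COC(OC)C1(C(=O)[N-]OC(C)=O)CC1`, and the full step with atom labels is `COC(OC)[C:4]1([C:1](=[O:7])[N-:9][O:6][C:2](C)=O)CC1>>COC(OC)[C:4]1([N:9]=[C:1]=[O:7])CC1.C[C:2](=O)[O-:6]`. The step drawn here, read from left to right, is a Lossen rearrangement of an O-acyl hydroxamate anion to an isocyanate and a carboxylate ion.

The reactant holds a three-membered carbon ring. One ring carbon, C4, carries a carbon with two methoxy groups and also the carbonyl carbon C1. C1 is double-bonded to O7 and single-bonded to N9, which bears the negative charge. N9 is joined to O6, and O6 to C2, the carbonyl carbon of an acetyl unit. On the right of the arrow stand `COC(OC)[C:4]1([N:9]=[C:1]=[O:7])CC1` and `C[C:2](=O)[O-:6]`. There N9 sits on C4, C1 stands between N9 and O7, and O6 has gone off with C2 in the carboxylate ion. The formal negative charge stands on N9 on the left and on O6 on the right. So the drawing asks for one bond to form, C4-N9, and two to break, C4-C1 and N9-O6. C1-N9 rises to a double bond. C4 trades C1 for N9 as its neighbour, while N9 keeps C1 and gives up O6. The ring and the two methoxy groups are drawn alike on both sides.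

What is open: how high the climb is, where the transition state lies, and in what order the three bonds change.

A note on conventions: energies are given in electronic energy at B3LYP-D3(BJ)/ma-def2-SVP (with p functions on hydrogen) in a conductor-like polarizable continuum model of water and a barrier is counted from the minimum at the reactant end of the path, unless something else is named; the geometries were optimised in that medium too. For the bonds, the bond orders are of Wiberg's kind, in the IAO basis and the charges are IAO charges.

Now N9, the atom shared by C4-N9 and N9-O6. In the calculation, the point at 26% of the stretch of the path in which the bonds change has an electronic energy at B3LYP-D3(BJ)/ma-def2-SVP (with p functions on hydrogen) in a conductor-like polarizable continuum model of water of 22.2 kcal/mol above the minimum at the reactant end of the path, with 2.15 Å for C4-N9 (bond order 0.13), 1.60 Å for C4-C1 (0.79), 1.94 Å for N9-O6 (0.53).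

Where does the transition state lie? The transition state is reached at 42% of the stretch of the path in which the bonds change. Judged by how far the bond changes have come at the transition state, 47% on average (under 40% early, over 60% late), the transition state is central; the per cent of the stretch says where it lies on the way, which is another measure. For its height, the calculation has a 27.2 kcal/mol barrier above the minimum at the reactant end of the path, in electronic energy at B3LYP-D3(BJ)/ma-def2-SVP (with p functions on hydrogen) in a conductor-like polarizable continuum model of water. Beside it stands a 30.8 kcal/mol barrier above the minimum at the reactant end of the path, in electronic energy at ωB97M-V/def2-TZVP//B3LYP-D3(BJ)/ma-def2-SVP (with p functions on hydrogen) in a conductor-like polarizable continuum model of water.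

At that saddle point, which has come further, N9-O6 or C4-N9? N9-O6 is further along than C4-N9 at the transition state. And N9-O6 against C4-C1? At the transition state, N9-O6 is further along than C4-C1. And C4-C1 against C4-N9? C4-C1 and C4-N9 are about equally far along at the transition state.

Along the whole path, do these last two change together or one after the other? Along the path C4-C1 and C4-N9 change together. And N9-O6 relative to C4-N9? Along the path N9-O6 changes before C4-N9. Along the path the bonds change in one stage.

At what point of the stretch does each of the three reach the middle of its change? N9-O6 reaches half of its change at 31% of the stretch of the path in which the bonds change, C4-C1 reaches half of its change at 51% of that stretch, and C4-N9 reaches half of its change at 53% of that stretch.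

Next C4, with C1 and N9 as the two atoms to watch on it. Beyond the transition state, the point at 73% of the stretch of the path in which the bonds change has an electronic energy at B3LYP-D3(BJ)/ma-def2-SVP (with p functions on hydrogen) in a conductor-like polarizable continuum model of water of 5.1 kcal/mol above the minimum at the reactant end of the path, with 1.63 Å for C4-N9 (bond order 0.75), 1.92 Å for C4-C1 (0.19), 2.51 Å for N9-O6 (0.01).

From the point at 73% of that stretch the energy has 40.7 kcal/mol yet to fall to the minimum at the product end of the path. The step has a reaction energy of -35.6 kcal/mol between the minima at the two ends of the path, in electronic energy at B3LYP-D3(BJ)/ma-def2-SVP (with p functions on hydrogen) in a conductor-like polarizable continuum model of water.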